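In `O=[S@:8](c1ccccc1F)[O:4][CH2:6][CH:3]=[CH2:7]` the sulfur S8 carries three groups: a doubly bonded oxygen, an aromatic ring and the singly bonded oxygen O4. The fluorine of the ring stands on the carbon next to the one bonded to S8. O4 links S8 to the methylene carbon C6. C6 is joined to C3, which bears one hydrogen and is doubly bonded to the methylene end C7.

What does the other side of the reaction hold? It is `O=[S@@:8](c1ccccc1F)([CH2:7][CH:3]=[CH2:6])=[O:4]`, in which S8 carries two doubly bonded oxygens, one of them O4, along with the aromatic ring and C7. C7 is now the methylene carbon on sulfur, and C6 is the methylene end.

As drawn, from left to right, this step is a [2,3] rearrangement of an allyl sulfinate to an allyl sulfone.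

Which bonds change? C7-S8 forms, joining sulfur to the former methylene end. C6-O4 breaks. C7-C3 drops to a single bond, and C3-C6 rises to a double bond. O4-S8 rises to a double bond.

Which atoms take part at the saddle point? S8, O4, C6, C3 and C7 form a ring of five atoms there.

No structure was relaxed in a solvent model: each such model acts on the gas-phase geometries as they are; the level is B3LYP-D3(BJ)/def2-SVP throughout, and the kind of energy is electronic; barriers are heights above the reactant at its lowest located minimum.

This step has a barrier of 36.4 kcal/mol in the gas phase and one of 33.4 kcal/mol in a conductor-like polarizable continuum model of acetonitrile; that makes a shift of -3.0 kcal/mol.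

With 96 steps of this class counted, the barrier shifts by a median of -3.2 kcal/mol, in eight of ten steps by -4.4 kcal/mol to -2.5 kcal/mol; this step is one of the counted; it lies within that span.

Should a further step of the class come up, the class's rule gives that step's barrier in the conductor-like model of acetonitrile as the one in the gas phase less 3.2 kcal/mol; the margin on that is 1.2 kcal/mol (so far does the span reach from its median); the margin takes up the spread of the shift: how near a continuum model comes to a real solvent is another matter.

This step's barrier by the rule is 36.4 kcal/mol less 3.2 kcal/mol, which is 33.2 kcal/mol; the barrier computed in the conductor-like model of acetonitrile is 33.4 kcal/mol, a distance of 0.2 kcal/mol, inside the margin; the barrier in the gas phase, left as it is, lies 3.0 kcal/mol from the value computed in the conductor-like model of acetonitrile.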